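`N#C[C:2]1=[C:5](c2cccc(Cl)c2)[O:4][C:9](=[O:1])[C:6]1=[O:3]`

The ring of the reactant holds five atoms: C2, C5, O4, C9 and C6. C9 carries the carbonyl oxygen O1 and stands between the ring oxygen O4 and C6. C6 carries the carbonyl oxygen O3 and is joined to C2, which bears the cyano group. C5 bears the chlorophenyl ring and is doubly bonded to C2. The step as drawn is `N#C[C:2]1=[C:5](c2cccc(Cl)c2)[O:4][C:9](=[O:1])[C:6]1=[O:3]>>N#C[C:2]([C:5](c1cccc(Cl)c1)=[O:4])=[C:6]=[O:3].[C-:9]#[O+:1]`. The step drawn here, read from left to right, is a loss of carbon monoxide from a furan-2,3-dione to an alpha-oxoketene. Two bonds break, O4-C9 and C9-C6, and C9 leaves with O1. In the drawn products C2-C5 drops to a single bond, O4-C5 rises to a double bond, C6-C2 rises to a double bond and C9-O1 rises to a triple bond.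

From the structures one would expect the bond between the two adjacent carbonyl carbons to be the weakest link. The forecaster reasoned that stretching C9-C6 would let C6 turn into a ketene carbon, while C9 would keep O1 and the lone pairs of O4 to lean on. The forecaster argued that stretching O4-C9 first would create an unstabilised acyl cation at C9. It concluded that C9-C6 should lengthen first and that O4-C9 should follow. The forecaster reasoned that the cyano group and the aryl ring would stabilise the product, and it argued that the loss of a stable diatomic would drive the step. The forecaster inferred a value for the barrier from these points. The forecaster reasoned that the bond lengthening first would also govern the barrier, so the transition state should sit midway, with C9-C6 largely broken and O4-C9 only partly stretched. The forecaster assumed one transition state and no intermediate, so the path should run in one stage.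

Throughout, energies are given in electronic energy at B3LYP-D3(BJ)/def2-SVP in the gas phase and a barrier is counted from the minimum at the reactant end of the path, unless something else is named. Here bond orders are Wiberg bond orders in the IAO basis. Along the two bonds to C9, once 49% of the stretch of the path in which the bonds change lies behind, the electronic energy at B3LYP-D3(BJ)/def2-SVP in the gas phase has come to 31.8 kcal/mol above the minimum at the reactant end of the path; O4-C9 measures 2.12 Å (bond order 0.22), C9-C6 measures 2.07 Å (0.37).

Where does the transition state lie? 57% of the stretch of the path in which the bonds change lies before the transition state. On that placement, the blind forecast that the transition state would be central does not hold: judged by how far the bond changes have come at the transition state, 76% on average (under 40% early, over 60% late), the transition state is late; the per cent of the stretch says where it lies on the way, which is another measure.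

Do the two bonds at C9 change together or one after the other? The blind forecast that C9-C6 would change before O4-C9 along the path does not hold: along the path C9-C6 lags behind O4-C9. In figures, O4-C9 has made half of its change by 24% of the stretch of the path in which the bonds change, and C9-C6 has made half of its change by 44% of that stretch. As for the overall course, the blind forecast that the path would run in one stage holds: along the path the bonds change in one stage.

How high is the barrier? The climb to the transition state comes out as a 28.8 kcal/mol barrier at ωB97M-V/def2-TZVP//B3LYP-D3(BJ)/def2-SVP in the gas phase, in electronic energy, above the minimum at the reactant end of the path. Beside it stands a 32.1 kcal/mol barrier at B3LYP-D3(BJ)/def2-SVP in the gas phase, in electronic energy, above the minimum at the reactant end of the path. Concerning the height, the blind forecast of 29.0 kcal/mol for the barrier in electronic energy above the minimum at the reactant end of the path at B3LYP-D3(BJ)/def2-SVP in the gas phase came out 3.1 kcal/mol too low.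

Beyond the transition state, at the two bonds to C9, once 98% of the stretch of the path in which the bonds change lies behind, the electronic energy at B3LYP-D3(BJ)/def2-SVP in the gas phase has come to 29.1 kcal/mol above the minimum at the reactant end of the path; O4-C9 measures 2.51 Å (bond order 0.06), C9-C6 measures 2.71 Å (0.05). The point at 98% of that stretch is not the path's end: its energy stands 5.8 kcal/mol above the minimum at the product end of the path. The calculation gives a reaction energy of 23.3 kcal/mol at B3LYP-D3(BJ)/def2-SVP in the gas phase, in electronic energy, between the minima at the two ends of the path. This step's reaction energy is better taken from ωB97M-V/def2-TZVP, which on the same geometries gives +14.5 kcal/mol.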